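The question is how the atoms move along the path of `CC1(C)CC(=O)[N-:2][N+:6]1=[CH2:5].N#CC[N:4]=[CH2:1]>>CC1(C)CC(=O)[N:2]2[N:6]1[CH2:5][CH2:1][N:4]2CC#N`, and where on that path the transition state lies.

Two bonds have to be made, C5-C1 and N2-N4, and as drawn none has to be broken. C5-N6 drops to a single bond, and C1-N4 drops to a single bond as well. As drawn, from left to right, this step is a 1,3-dipolar cycloaddition of an azomethine imine to an imine. This way round is one of two ways in which these two partners could add; calculation alone does not settle which way such partners take in an experiment.

The azomethine imine is a five-membered ring that carries two methyl groups on one carbon and a carbonyl group on another. Within that ring N6 holds the formal positive charge, N2 holds the formal negative charge, and the two nitrogen atoms are joined to each other. The carbonyl carbon stands next to N2, and the carbon with the two methyl groups stands next to N6. C5 is a methylene end on N6, outside the ring. In the imine, C1 is a methylene end, double-bonded to N4, and N4 carries the cyanomethyl group. C5 and C1 are both carbon ends, so the new carbon-carbon bond joins them. N2 and N4 are the two nitrogen atoms that meet, and N2 stays bonded to N6. The product is drawn with two five-membered rings that share one nitrogen-nitrogen bond.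

What is open is the course of C5-C1 and N2-N4 along the path. For the energies, unless something else is named, an energy here is an electronic energy at B3LYP-D3(BJ)/def2-SVP in the gas phase and a barrier is counted from the complex of the two partners. For the bonds, bond orders are Wiberg bond orders in the IAO basis.

Take C5 with C1 and N2 with N4 on the climb. 24% into the stretch of the path in which the bonds change, the electronic energy at B3LYP-D3(BJ)/def2-SVP in the gas phase stands at 13.4 kcal/mol above the complex of the two partners; C5-C1 is 2.19 Å long (bond order 0.28), N2-N4 is 2.33 Å long (0.16).

Where does the transition state lie on the stretch in which C5-C1 and N2-N4 change? 35% of the stretch of the path in which the bonds change lies before the transition state. For the transition state in which C5-C1 and N2-N4 are forming, the climb comes out as a 16.9 kcal/mol barrier in electronic energy above the complex of the two partners at B3LYP-D3(BJ)/def2-SVP in the gas phase, and next to it stands a 20.3 kcal/mol barrier in electronic energy above the complex of the two partners at ωB97M-V/def2-TZVP//B3LYP-D3(BJ)/def2-SVP in the gas phase.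

How far have C5-C1 and N2-N4 come in bond order at the transition state? The two forming bonds have made 41% of their change in bond order at the transition state, on average: by that measure (under 40% early, over 60% late) it is central; where it lies on the way, in per cent of the stretch, is another measure. Which of the two has come further there? C5-C1 is further along than N2-N4 at the transition state.

Do C5-C1 and N2-N4 change together or one after the other? Along the path N2-N4 lags behind C5-C1. Along the path the bonds change in one stage. At what point of the stretch does each of them reach the middle of its change? C5-C1 reaches half of its change at 33% of the stretch of the path in which the bonds change, and N2-N4 reaches half of its change at 52% of that stretch.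

Now look at C5-C1 and N2-N4 again, past the transition state. 75% into the stretch of the path in which the bonds change, the electronic energy at B3LYP-D3(BJ)/def2-SVP in the gas phase stands at 1.5 kcal/mol above the complex of the two partners; C5-C1 is 1.56 Å long (bond order 0.96), N2-N4 is 1.59 Å long (0.84).

The point at 75% of that stretch is not the path's end: its energy stands 7.2 kcal/mol above the minimum at the product end of the path. For the whole step, the calculation gives a reaction energy that comes to -5.7 kcal/mol in electronic energy between the minima at the two ends of the path at B3LYP-D3(BJ)/def2-SVP in the gas phase.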